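Two bonds have to be made in `COC(=O)[C:1](C#N)=[N+:2]=[N-:4].CO[C:7]#[CH:3]>>COC(=O)[C@:1]1(C#N)[N:2]=[N:4][CH:3]=[C:7]1OC`, C1-C7 and N4-C3, and none is broken outright: C1-N2 drops to a single bond, and C7-C3 goes from a triple bond to a double bond. The step drawn here, read from left to right, is a 1,3-dipolar cycloaddition of a diazo compound to an alkyne.

What does the diazo partner bring? In `COC(=O)[C:1](C#N)=[N+:2]=[N-:4]`, C1 carries a methyl ester group and a cyano group, and it has no hydrogen. Its third link is the double bond to N2, and N2 is joined in turn to the terminal atom N4. The formal charges of the molecule stand on these two nitrogens, plus on N2 and minus on N4.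

What does the alkyne bring? In `[CH:3]#[C:7]OC`, the triple bond joins C7 and C3. C7 carries a methoxy group through its oxygen, and C3 is the terminal carbon with one hydrogen.

Which end meets which? As drawn, C1 of the diazo compound joins C7, the alkyne carbon with the methoxy group, while the terminal nitrogen N4 joins C3, the alkyne carbon with the hydrogen. At the saddle point the reacting atoms form a ring of five atoms, and the ester carbonyl group is s-cis to the reacting C1-N2 double bond.

What is new in the product? The molecule `COC(=O)[C@:1]1(C#N)[N:2]=[N:4][CH:3]=[C:7]1OC` has a five-membered ring that runs C1, N2, N4, C3, C7 and contains both new bonds. The formal charges are gone, and N2-N4 is drawn as a double bond, the same drawing as in the diazo compound. C1 is now a stereocentre, bearing the ester group, the cyano group, N2 and C7.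

Counted from the separated molecules: electronic energies, gas phase, geometries from B3LYP-D3(BJ)/def2-SVP throughout. This step's barrier reads 16.0 kcal/mol at B3LYP-D3(BJ)/def2-SVP and 19.2 kcal/mol at B3LYP-D3(BJ)/def2-TZVP, a move by +3.2 kcal/mol. Among the 226 steps of its class computed alike the median move is +2.8 kcal/mol; between +1.8 kcal/mol and +4.6 kcal/mol lie eight of ten: this step lies inside that span. For a next step of this class computed alike: add the class's median to the barrier at B3LYP-D3(BJ)/def2-SVP and allow for 1.8 kcal/mol: so near the sum came to the barrier at B3LYP-D3(BJ)/def2-TZVP in eight of ten or more of these steps. Held against this step: the sum, 18.8 kcal/mol, lies 0.4 kcal/mol from the barrier at B3LYP-D3(BJ)/def2-TZVP, 19.2 kcal/mol: inside the allowance.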